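Here is the step I am stuck on, `COC(=O)[C:8]1=[CH:4][CH:5]=[CH:1][C@H:2]1[SiH3:7]>>COC(=O)[C@:8]1([SiH3:7])[CH:4]=[CH:5][CH:1]=[CH:2]1`: which bonds change as the silyl group passes from C2 to C8, and how high is the barrier?

Take the two bonds to silicon: Si7-C8 forms and Si7-C2 breaks. Those two are the only bonds made or broken; every other change is a change of bond order inside the ring. Now look at where they sit. The ring has five carbons, and C2 and C8 are neighbours in it, joined by a bond that is single on both sides of the arrow. So Si7 passes from one ring carbon to the next and keeps its three hydrogens.

In the reactant, C2 is the saturated ring carbon, bearing Si7 and one hydrogen. C8 bears the ester group, and the two double bonds of the ring are C8-C4 and C5-C1. Now do the bookkeeping around the ring. With Si7 on C8, that carbon has four neighbours: Si7, the ester carbon, C4 and C2. So C8-C4 drops to a single bond. C4-C5 rises to a double bond, C5-C1 drops to a single bond, and C2-C1 rises to a double bond. Each of C4, C5, C1 and C2 bears one hydrogen in both structures, so no hydrogen moves.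

Both structures are cyclopentadienes, and the ester group stays on C8 throughout. The difference lies in the saturated carbon. C2 in the reactant is a stereocentre with four different groups. C8 in the product carries two ring arms that read alike, C4 then C5 and C2 then C1, so the product as drawn has no stereocentre. That leaves one question about this hop of Si7: how high is the barrier to it?

Energies are electronic, at B3LYP-D3(BJ)/def2-SVP; the barrier is counted from the minimum at the reactant end of the path; each number in a solvent rests on single points at the gas-phase geometries and is set against the gas phase; 0.5 kcal/mol or less counts as about the same. The calculation finds a barrier of 16.0 kcal/mol in the gas phase. Acetonitrile raises the barrier by 0.5 kcal/mol in the conductor-like model and raises it by 0.3 kcal/mol in SMD: both count as about the same as in the gas phase. Toluene raises the barrier by 0.2 kcal/mol in the conductor-like model and raises it by 0.2 kcal/mol in SMD: both count as about the same as in the gas phase. Between the two solvents in the conductor-like model the barrier differs by 0.3 kcal/mol, which counts as about the same. Charges are IAO charges. The labelled atoms are the ring carbons C8, C4, C5, C1 and C2 and the silicon Si7, where Si7-C8 forms, Si7-C2 breaks, C2-C1 and C4-C5 rise to double bonds, and C8-C4 and C5-C1 drop to single bonds. Signs aside, the labelled atoms bear 0.13 e more charge at the transition state than at the reactant end of the path. Take 100 steps computed alike whose labelled atoms bear over 0.10 e more charge, signs aside, at the transition state: acetonitrile in the conductor-like model lowers the barrier in 64 of them, leaves it about the same in 20 and raises it in 16; this step is among the 20 with about the same barrier; in SMD acetonitrile leaves this step's barrier about the same.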